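What can be read off before any number? Compare `CC/[CH:8]=[CH:1]/[CH2:3][O:5][C:9](OC)=[CH2:4]` with `CO[C:9](=[CH2:4])[O:5][CH2:3]/[CH:1]=[CH:8]/C#N`. In both, O5 links C3 to C9, C9 carries a methoxy group and the methylene end C4, and C3 is joined to C1, with a double bond between C1 and C8. The two molecules differ in one place only: C8 bears an ethyl group in one member and a cyano group in the other. What part does that atom play? In the same step, C4-C8 forms and O5-C3 breaks, C9-O5 rises to a double bond, C4-C9 drops to a single bond, C3-C1 rises to a double bond and C1-C8 drops to a single bond. The reacting atoms form a ring of six atoms at the transition state, a boat in both members. The changed group sits directly on an atom that gains a bond.

What should such a group do? The forecaster pictured a transition state with delocalized density on the allyl termini and a nucleophilic C4. It reasoned that a cyano group would stabilize the density at C8 through its pi system. It argued, mistakenly, that the same group would make C8 an electrophilic end that would welcome C4; a cyano group on C8 in fact makes the far carbon, C1, the electrophilic end of that double bond. The forecaster thought an ethyl group would give only weak stabilization and no pull. The forecaster judged that effects in the two reactants would roughly cancel. The forecaster concluded that the cyano member would have the lower barrier, and it guessed a definite size for the gap.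

Unless something else is named, an energy here is an electronic energy at ωB97M-V/def2-TZVP on geometries from B3LYP-D3(BJ)/def2-SVP in the gas phase, and a barrier is counted from the reactant at its lowest located minimum. The blind forecast that the cyano member would have the lower barrier does not hold: the barrier in electronic energy above the reactant at its lowest located minimum at ωB97M-V/def2-TZVP//B3LYP-D3(BJ)/def2-SVP in the gas phase for the ethyl member, 27.2 kcal/mol, is lower than that for the cyano member, 29.6 kcal/mol. On the size of the gap, the blind forecast of 3.0 kcal/mol for the gap by which the cyano member would lie below the other, both barriers taken in electronic energy above the reactant at its lowest located minimum at ωB97M-V/def2-TZVP//B3LYP-D3(BJ)/def2-SVP in the gas phase, came out 5.4 kcal/mol too large.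

Put as one figure, what separates the pair? The barrier in electronic energy above the reactant at its lowest located minimum at ωB97M-V/def2-TZVP//B3LYP-D3(BJ)/def2-SVP in the gas phase of the ethyl member lies 2.4 kcal/mol below that of the cyano member.

What has to be known next is how each transition state is built. The bond to ask about is C4-C8, the new bond on the atom that carries the changed group, and then O5-C3. Bond orders are Wiberg bond orders in the IAO basis, at B3LYP-D3(BJ)/def2-SVP. Do these two bonds differ between the members? The two members are about the same in the C4-C8 distance, the O5-C3 distance, the mean share of their change in bond order that the two forming and breaking bonds have made and the synchronicity, all at the transition state. Inside each member, which of the two is further along? At the transition state of the cyano member, O5-C3 is further along than C4-C8, and at the transition state of the ethyl member, C4-C8 is less advanced than O5-C3. Where on the path do these structures stand? The transition state is early in both members.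

And where does each step end? The reaction energy in electronic energy between the separate, relaxed molecules of the two sides at ωB97M-V/def2-TZVP//B3LYP-D3(BJ)/def2-SVP in the gas phase for the cyano member, -33.2 kcal/mol, is higher than that for the ethyl member, -35.0 kcal/mol.

And the same two barriers from the method that made the geometries? The barrier in electronic energy above the reactant at its lowest located minimum at B3LYP-D3(BJ)/def2-SVP in the gas phase for the ethyl member, 22.0 kcal/mol, is lower than that for the cyano member, 23.7 kcal/mol.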